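A: Seeing `[H]/N=[C:6](\C)[CH:3](N)[CH2:2][OH:4]`, the forecaster thought of a four-membered ring of reacting atoms: O4, C2, C3 and C6. The forecaster reasoned that such a ring should cost a great deal, because the orbitals of the breaking and forming bonds would align poorly.

B: Let me read the drawing for myself. In the reactant O4 is a hydroxyl oxygen on C2, C2 is bonded to C3, and C3 bears an amino group and the imine carbon C6. In the products `N[CH:3]=[CH2:2]` and `[H]/N=[C:6](/C)[OH:4]` the oxygen stands on the imine carbon. So C6-O4 forms, C3-C6 breaks and C2-O4 breaks. Did the forecaster see anything that would ease the step?

A: Two things. The forecaster reasoned that the imine carbon could accept an oxygen lone pair, and that the imino nitrogen could take up the added electron density. It also expected the amino group on C3 to support the developing carbon-carbon double bond.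

B: And the place of the transition state?

A: The forecaster judged both products to be of middling stability, so it expected a central transition state. It expected the two carbon-oxygen distances to be stretched alike, and it guessed one and the same length for both. Even with the help of the two groups, the forecaster expected a high barrier for a four-centre oxygen shift.

B: Then the geometry. What does the ring look like at the saddle point?

A: The calculation gives C6-O4 at 1.76 Å and C3-C6 at 1.99 Å and C2-O4 at 1.93 Å at the transition state.

B: And how far has each bond changed? Say what you count by.

A: Here by bond order is meant the Wiberg bond order in the IAO basis, by charge the IAO charge, at B3LYP-D3(BJ)/def2-SVP on the data set's geometries. On the forming bond and the carbon-carbon bond: C6-O4 has made 50% of its change in bond order at the transition state, and C3-C6 has made 54% of its change in bond order. On the oxygen's old bond: C2-O4 has made 58% of its change in bond order. The calculation also gives C3-C2 with a bond order of 1.31.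

B: What of the average over the three?

A: In the calculation the three forming and breaking bonds have made 54% of their change in bond order on average.

B: Now the energies. By which convention?

A: For all of them, barriers are counted from the reactant as the data set optimised it on its own; unless something else is named they are given in electronic energy, in the gas phase, at B3LYP-D3/TZVP. The RGD1 data set reports no path followed from this saddle point at a DFT level; it assigned the saddle point to this reaction with a trained classifier; the energies, at B3LYP-D3/TZVP, are the set's own, and the bond orders and charges are ours, at B3LYP-D3(BJ)/def2-SVP on the set's geometries.

B: How high is the climb?

A: The calculation gives a barrier in electronic energy at B3LYP-D3/TZVP in the gas phase (above the reactant as the data set optimised it on its own) that comes to 81.5 kcal/mol.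

B: And the two sides against each other?

A: The calculation gives a reaction energy of 6.2 kcal/mol in electronic energy at B3LYP-D3/TZVP in the gas phase (between the molecules of the two sides, each as the data set optimised it on its own). For the back reaction it gives a reverse barrier of 75.2 kcal/mol in electronic energy at B3LYP-D3/TZVP in the gas phase (above the separate products, each as the data set optimised it on its own).

B: Then the verdicts, item by item. The place of the saddle point?

A: On that, the blind forecast that the transition state would be central holds: the saddle point is central.

B: The breaking carbon-oxygen bond?

A: On C2-O4: the blind forecast of 1.95 Å for C2-O4 at the transition state came out 0.02 Å too long, which counts as a hit.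

B: The forming one?

A: On C6-O4: the forecast of 1.95 Å for C6-O4 came out 0.19 Å too long.

B: And the height?

A: On the barrier: the blind forecast of 56.0 kcal/mol for the barrier in electronic energy at B3LYP-D3/TZVP in the gas phase (above the reactant as the data set optimised it on its own) came out 25.5 kcal/mol too low.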